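The isobutyl member as drawn: `CC(C)C[C@@:7]1(C)[CH:5]=[CH:8][CH2:6][S:3]1(=O)=O>>CC(C)C/[C:7](C)=[CH:5]/[CH:8]=[CH2:6].O=[S:3]=O`. The cyclobutyl member as drawn: `C[C@:7]1(C2CCC2)[CH:5]=[CH:8][CH2:6][S:3]1(=O)=O>>C/[C:7](C1CCC1)=[CH:5]\[CH:8]=[CH2:6].O=[S:3]=O`. The pair shown is made of two reactions of a single class: each time, from left to right as drawn, a cheletropic loss of sulfur dioxide from a 3-sulfolene to a diene.

The single change between the two structures is the group on C7: an isobutyl group in the isobutyl member, a cyclobutyl group in the cyclobutyl member. The isobutyl group is an open, branched chain of four carbons, joined through its methylene carbon. The cyclobutyl group is a four-membered carbon ring, joined through one of its ring carbons. Each left-hand side is a single molecule, a five-membered ring with sulfur as one ring atom and two oxygens on that sulfur. Its ring atoms run S3, C7, C5, C8, C6 and back to S3. Each right-hand side is two molecules: an open-chain diene and sulfur dioxide. Two bonds break, and they are the same two in both members: C7-S3 and C6-S3 are lost, and S3 with its two oxygens is the sulfur dioxide. C7-C5 rises to a double bond, C8-C6 rises to a double bond, and C5-C8 drops to a single bond. The changed group sits directly on C7, an atom whose bonds change, on both sides: on the left C7 is the ring atom bonded to S3, and on the right it is one end of the diene. The sulfur dioxide carries no part of the group.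

A reaction energy is, for both members, the difference between the separate, relaxed molecules of the two sides, left-hand side subtracted from right-hand side; structures are not part of the comparison: reactants and products are those of B3LYP-D3(BJ)/def2-SVP, and so are the harmonic frequencies; the level B3LYP-D3(BJ)/def2-SVP and the gas phase are common to the four reaction energies; two reaction energies within 1.0 kcal/mol of each other are too close to call; otherwise the more negative one is named as the lower; the conditions behind a free energy are an ideal gas at 1 atm for each molecule, and 298.15 K; where one molecule becomes two, vibration is traded for the free motion of a further molecule, and the entropy so gained puts the reaction energy in free energy below the electronic one. In electronic energy, 9.6 kcal/mol is computed as the reaction energy of the isobutyl member, 10.4 kcal/mol as that of the cyclobutyl member; neither is named as the lower, since 0.8 kcal/mol is too close to call. In free energy the reaction energy of the isobutyl member is -8.9 kcal/mol and that of the cyclobutyl member -7.2 kcal/mol; the isobutyl member's reaction energy is the lower of the two, by 1.7 kcal/mol. On paper, the cyclobutyl member's reaction forwards and the isobutyl member's backwards add up to an exchange, whose energy is the cyclobutyl member's reaction energy less the isobutyl member's. Between electronic energy and free energy the shifts in reaction energy are -18.5 kcal/mol for the isobutyl member, -17.6 kcal/mol for the cyclobutyl member; with its sign, the difference is +0.8 kcal/mol before and +1.7 kcal/mol after the change, 0.9 kcal/mol apart. For 406 counted pairs from 286 reactions of the class, the median shift of a reaction energy is 16.4 kcal/mol in size, the median change of a difference 0.5 kcal/mol; eight in ten differences change by 1.0 kcal/mol or less; a lower member can be named in electronic energy in 299 pairs: in free energy the same member is lower in 274, the other in none, and the call is too close in 25; this pair was itself counted for the class. Given a further pair from this class, estimate the difference in free energy by the one in electronic energy; eight times out of ten the two lie within 1.0 kcal/mol; the ranking is kept in 274 of 299 ranked pairs; single reaction energies are shifted at least twice as much, 16.4 kcal/mol against 0.5 kcal/mol in the median; the accuracy of the harmonic treatment is not what these counts test. The rule, applied to this pair, misses by 0.9 kcal/mol, within the 1.0 kcal/mol allowed; no ranking can be given in electronic energy; in free energy the isobutyl member is the lower.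

How often such an estimate holds was counted on some computed cases of the class; for further cases it may hold less often.

On the same geometries the more reliable ωB97M-V/def2-TZVP gives electronic reaction energies of +15.9 kcal/mol for the isobutyl member and +18.0 kcal/mol for the cyclobutyl member. By those values the isobutyl member has the lower reaction energy.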